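The reactant `CCC(C)(C)[C:4]1([Cl:2])[N:5]=[N:3]1` holds a three-membered ring of one carbon and two nitrogen atoms, and the two nitrogens are joined by a double bond. The ring carbon is C4. It bears two groups outside the ring: the chlorine atom Cl2 and a quaternary carbon, which in turn carries two methyl groups and an ethyl group. N5 and N3 bear nothing outside the ring: each is bonded to C4 and to the other. C4 carries no hydrogen.

With its labels, the whole step is `CCC(C)(C)[C@@:4]1([Cl:2])[N:5]=[N:3]1>>CCC(C)(C)[C:4][Cl:2].[N:5]#[N:3]`.

As drawn, from left to right, this step is a loss of dinitrogen from a diazirine to a carbene.

Two bonds break, C4-N5 and C4-N3, and with them the ring is gone. On the right of the arrow, N5 and N3 stand alone as `N#N`, joined by a triple bond. C4 stays in `CCC(C)(C)[C:4][Cl:2]`, with two neighbours as drawn: Cl2 and the quaternary carbon. The ethyl and methyl groups are drawn alike on both sides.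

Two matters stay open in the drawing: the height of the barrier and the place of the transition state on the path. Throughout, the level here is B3LYP-D3(BJ)/def2-SVP in the gas phase and the kind of energy electronic energy, save where another is named; a barrier is measured from the minimum at the reactant end of the path. For the bonds, charges are IAO charges and bond orders are Wiberg bond orders in the IAO basis.

Begin at the ring. Where do C4, N5 and N3 stand at the start of the stretch in which the bonds change? The point at 2% of the stretch of the path in which the bonds change has an electronic energy at B3LYP-D3(BJ)/def2-SVP in the gas phase of 14.4 kcal/mol above the minimum at the reactant end of the path, with 1.50 Å for C4-N5 (bond order 0.94), 1.64 Å for C4-N3 (0.88).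

The next thing to settle is the height of the climb from the reactant end. How high is the barrier? The calculation gives a 34.6 kcal/mol barrier at B3LYP-D3(BJ)/def2-SVP in the gas phase, in electronic energy, above the minimum at the reactant end of the path. Beside it stands a 34.7 kcal/mol barrier at ωB97M-V/def2-TZVP//B3LYP-D3(BJ)/def2-SVP in the gas phase, in electronic energy, above the minimum at the reactant end of the path.

Then comes the saddle point of the path. Where does the transition state lie? The transition state lies at 35% of the stretch of the path in which the bonds change.

The same saddle point can also be placed by bond orders. How far have C4-N5 and C4-N3 changed at the transition state? The two breaking bonds have made 42% of their change in bond order at the transition state, on average: by that measure (under 40% early, over 60% late) it is central; where it lies on the way, in per cent of the stretch, is another measure. The path has a single stage.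

Now to the other side of the saddle point, with the two carbon-nitrogen bonds in view. What lengths and bond orders do C4-N5 and C4-N3 show on this side? The point at 96% of the stretch of the path in which the bonds change has an electronic energy at B3LYP-D3(BJ)/def2-SVP in the gas phase of 19.2 kcal/mol above the minimum at the reactant end of the path, with 2.46 Å for C4-N5 (bond order 0.08), 2.72 Å for C4-N3 (0.06). The point at 96% of that stretch is not the path's end: its energy stands 6.0 kcal/mol above the minimum at the product end of the path. For the whole step the calculation finds a 13.2 kcal/mol reaction energy at B3LYP-D3(BJ)/def2-SVP in the gas phase, in electronic energy, between the minima at the two ends of the path.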